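`[N-:5]=[N+:6]=[O:8].Fc1cc(F)cc(C[C:7]#[CH:2])c1>>Fc1cc(F)cc(C[c:7]2[o:8][n:6][n:5][cH:2]2)c1`

`[N-:5]=[N+:6]=[O:8].COc1ccccc1C[C:7]#[CH:2]>>COc1ccccc1C[c:7]1[o:8][n:6][n:5][cH:2]1`

The pair shown is made of two reactions of a single class: each time, from left to right as drawn, a 1,3-dipolar cycloaddition of nitrous oxide to an alkyne.

Same in both: the left-hand side is nitrous oxide, a chain of N5, N6 and O8, plus a terminal alkyne whose C2 carries hydrogen and whose C7 carries a methylene carbon. The right-hand side is one molecule, with a five-membered ring built from C7, O8, N6, N5 and C2. That ring has two bonds the left-hand side lacks: O8-C7 forms and N5-C2 forms. No pair of atoms bonded on the left-hand side is separated on the right-hand side. O8-N6 drops to a single bond. C7-C2, a triple bond on the left-hand side, is a double bond in the ring.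

The changed group is the aryl ring on the methylene carbon: the 3,5-difluorophenyl member has fluorine on both meta positions, and the 2-methoxyphenyl member has a methoxy group on one ortho position. On both sides of each reaction, that aryl ring is bonded to the methylene carbon, and the methylene carbon to C7. So the methylene carbon is next to an atom whose bonds change, and the changed group sits further off.

What is compared throughout is the electronic reaction energy in the gas phase; two reaction energies within 1.0 kcal/mol of each other are too close to call; otherwise the more negative one is named as the lower; right-hand side less left-hand side, taken between the separate, relaxed molecules of the two sides: that is either member's reaction energy; the four numbers rest on the structures optimised at B3LYP-D3(BJ)/def2-SVP.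

The reaction energies at B3LYP-D3(BJ)/def2-SVP are -45.6 kcal/mol (the 3,5-difluorophenyl member) and -48.4 kcal/mol (the 2-methoxyphenyl member); the difference comes to 2.8 kcal/mol, and the lower value belongs to the 2-methoxyphenyl member.

The 3,5-difluorophenyl member has a reaction energy of -45.8 kcal/mol at ωB97M-V/def2-TZVP, the 2-methoxyphenyl member one of -48.8 kcal/mol: a difference of 3.0 kcal/mol, and the 2-methoxyphenyl member lies lower.

The difference, the 2-methoxyphenyl member's reaction energy less the 3,5-difluorophenyl member's, is what a formal exchange would cost or give: the 2-methoxyphenyl member's reaction forwards together with the 3,5-difluorophenyl member's backwards.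

The 3,5-difluorophenyl member's reaction energy shifts by -0.2 kcal/mol between B3LYP-D3(BJ)/def2-SVP and ωB97M-V/def2-TZVP; the 2-methoxyphenyl member's shifts by -0.4 kcal/mol; the difference was -2.8 kcal/mol and becomes -3.0 kcal/mol: a change of 0.2 kcal/mol.

For 30 counted pairs from 31 reactions of the class, a reaction energy shifts by 0.4 kcal/mol in the median, a difference by 0.3 kcal/mol (sizes only); eight in ten differences change by 0.6 kcal/mol at most; for the 13 pairs that can be ranked at B3LYP-D3(BJ)/def2-SVP, the ranking at ωB97M-V/def2-TZVP is the same in 11, reversed in none and too close to call in 2; this pair was itself counted for the class.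

For one more pair from the class, estimate the difference at ωB97M-V/def2-TZVP by the one at B3LYP-D3(BJ)/def2-SVP; eight times out of ten the two lie within 0.6 kcal/mol; the ranking is kept in 11 of 13 ranked pairs; for a single reaction energy the median shift is 0.4 kcal/mol: above a difference's 0.3 kcal/mol, yet under twice that; the 0.6 kcal/mol reflects how the differences scatter, not how accurate either level is.

In this pair the difference changes by 0.2 kcal/mol, within the rule's 0.6 kcal/mol; and the 2-methoxyphenyl member keeps the lower reaction energy from B3LYP-D3(BJ)/def2-SVP to ωB97M-V/def2-TZVP.

How often such an estimate holds was counted on some computed cases of the class; for further cases it may hold less often.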